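Which bonds have to be broken and which made in `c1cc([C@@H:2]2[CH:8]=[CH:4][CH2:5][N:1]=[N:9]2)ccn1>>c1cc(/[CH:2]=[CH:8]\[CH:4]=[CH2:5])ccn1.[N:9]#[N:1]`?

As drawn, from left to right, this step is a retro-Diels-Alder loss of dinitrogen from a 3,6-dihydropyridazine to a diene.

C2-N9 and C5-N1 break, and no atom gains a new partner. C2-C8 and C4-C5 rise to double bonds, C8-C4 drops to a single bond, and N1-N9 rises to a triple bond.

What is the reactant? It is a single molecule with a six-membered ring of four carbons and two adjacent nitrogens, running C2, C8, C4, C5, N1, N9 and closing through the bond from N9 to C2.

What sits at the reacting atoms? C2 carries one hydrogen and a pyridine ring, joined through the ring carbon opposite the pyridine nitrogen, and it is a stereocentre as drawn. C5 is a methylene carbon, with two hydrogens. N1 and N9 carry no hydrogen.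

What stands on the product side? There are two molecules. One is dinitrogen, made up of N1 and N9 alone. The other is an open chain of four carbons, C2, C8, C4 and C5, ending in a methylene group at C5 and in the pyridine-bearing C2. Across C2-C8, the pyridine ring and C4 stand cis as drawn.

A reaction energy is the difference between the separate, relaxed molecules of the two sides; the comparison is of electronic energies in the gas phase; one set of geometries, optimised at B3LYP-D3(BJ)/def2-SVP, serves both levels.

This step's reaction energy is -40.6 kcal/mol at B3LYP/def2-SVP and -35.1 kcal/mol at B3LYP-D3(BJ)/def2-SVP; that is a shift of +5.5 kcal/mol.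

In this class, with 345 steps counted, the shift has a median of +3.9 kcal/mol, eight of ten from +3.3 kcal/mol to +5.6 kcal/mol; this step, one of those counted, lies inside that span.

Given a further step of the class, its reaction energy at B3LYP/def2-SVP plus 3.9 kcal/mol stands for the one at B3LYP-D3(BJ)/def2-SVP, give or take 1.7 kcal/mol, that span's farthest reach from its median; such a margin covers the move from one level to the other and says nothing of the error left at the second.

Applied to this step, the rule turns -40.6 kcal/mol into -36.7 kcal/mol (plus 3.9 kcal/mol), where B3LYP-D3(BJ)/def2-SVP gives -35.1 kcal/mol; the difference, 1.6 kcal/mol, is inside the margin.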